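Student: Here is the step, `C[C@:5]1([CH:2]=O)[CH:3]=[CH:7][CH:6]=[C:4]1c1ccc(Cl)cc1>>C[C:5]1=[C:4](c2ccc(Cl)cc2)[CH:6]=[CH:7][C@@H:3]1[CH:2]=O`: which bonds have to be made and broken, and what sits at the atoms that react?

Tutor: One bond has to be made, C2-C3, and one has to be broken, C2-C5. The step drawn here, read from left to right, is a [1,5]-sigmatropic shift of an acyl group around a cyclopentadiene ring. Let us read the reactant atom by atom. Its ring has five carbons, in the order C5, C3, C7, C6, C4, and back to C5. C5 is the saturated ring carbon and has four carbon neighbours: the ring atoms C3 and C4, the carbon of a methyl group, and the formyl carbon C2. The two ring double bonds are C3-C7 and C6-C4, joined through the single bond C7-C6. C3, C7 and C6 each bear one hydrogen, and C4 bears a para-chlorophenyl group. C2 keeps its oxygen and its hydrogen on both sides of the arrow. C3 and C5 are direct neighbours in the ring, so the formyl group passes between adjacent atoms.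

The ring bonds change with it. C3-C7 drops to a single bond, and so does C6-C4. C5-C4 rises to a double bond, and so does C7-C6. The product is a new cyclopentadiene, in which C3 is the saturated ring carbon and bears one hydrogen and the formyl group. C5 is now a doubly bonded ring carbon that bears the methyl group. The drawn stereocentre is C5 in the reactant and C3 in the product.

Both barriers are electronic energies in the gas phase, counted from the reactant at its lowest located minimum, on geometries from B3LYP-D3(BJ)/def2-SVP. The barrier of this step: 15.3 kcal/mol at B3LYP-D3(BJ)/def2-SVP; 15.0 kcal/mol at B3LYP-D3(BJ)/def2-TZVP; the move, -0.3 kcal/mol. The class's own record, 60 steps computed alike: a median move of +0.3 kcal/mol, eight of ten from -0.4 kcal/mol to +1.1 kcal/mol: this step lies inside that span. A small median move, +0.3 kcal/mol: on a next step of this class computed alike allow for 0.8 kcal/mol around the barrier at B3LYP-D3(BJ)/def2-SVP with the median added: so near the sum came to the barrier at B3LYP-D3(BJ)/def2-TZVP in eight of ten or more of these steps. This step's own sum, 15.6 kcal/mol, misses its barrier at B3LYP-D3(BJ)/def2-TZVP by 0.6 kcal/mol: within the allowance.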